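Question: for the step `c1ccc([CH:6]=[N+:2]=[N-:9])cc1.C[C:1](C)=[S:8]>>C[C:1]1(C)[N:9]=[N:2][C@H:6](c2ccccc2)[S:8]1`, which bonds are made and broken, and how far does its barrier depend on the kind of calculation, set beside other steps of its class?

Answer: two bonds have to be made, C6-S8 and N9-C1, and what gives way is one bond each of two double bonds: C6-N2 drops to a single bond and S8-C1 drops to a single bond. As drawn, from left to right, this step is a 1,3-dipolar cycloaddition of a diazo compound to a thiocarbonyl group.

The diazo compound is `[N-:9]=[N+:2]=[CH:6]c1ccccc1`. Its carbon C6 bears one hydrogen and a phenyl ring and is joined by a double bond to N2, the central nitrogen, which carries the formal positive charge. The terminal nitrogen N9 carries the formal negative charge. The thiocarbonyl partner is `C[C:1](C)=[S:8]`, in which C1 bears two methyl groups and is joined by a double bond to S8, and S8 has no other neighbour. The carbon end of the diazo unit, C6, takes the sulfur S8, and the nitrogen end, N9, takes the carbon C1; the central nitrogen N2 gains no new neighbour. The phenyl ring and the two methyl groups stay as drawn.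

The product `C[C:1]1(C)[N:9]=[N:2][C@H:6](c2ccccc2)[S:8]1` holds a new five-membered ring of C1, N9, N2, C6 and S8 and carries no formal charges. N9-N2 is drawn as a double bond on both sides of the arrow. C1 now bears two methyl groups, S8 and N9, S8 now links two carbons, and C6 now bears its hydrogen, its phenyl ring, N2 and S8, and is drawn as a stereocentre of one configuration.

Barriers from the separated molecules, in electronic energy, in the gas phase, on geometries optimised at B3LYP-D3(BJ)/def2-SVP. From B3LYP-D3(BJ)/def2-SVP to B3LYP-D3(BJ)/def2-TZVP this step's barrier goes from 2.6 kcal/mol to 5.0 kcal/mol: by +2.4 kcal/mol. Its class, 34 steps computed alike, has a median of +3.1 kcal/mol for that change, with eight of ten from +2.2 kcal/mol to +4.0 kcal/mol: this step lies inside that span. A next step of this class computed alike: its barrier at B3LYP-D3(BJ)/def2-SVP plus the class's median, give or take 0.9 kcal/mol, is what to expect at B3LYP-D3(BJ)/def2-TZVP: it held in eight of ten or more of these steps. On this step itself 2.6 kcal/mol with the median added gives 5.7 kcal/mol, 0.7 kcal/mol from the 5.0 kcal/mol at B3LYP-D3(BJ)/def2-TZVP: within that allowance; without the median added the miss is 2.4 kcal/mol; this step is itself among the 34 steps counted.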